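For the reaction `C[CH:3]=[O:8].C[CH:2]([NH2:6])[CH2:5]N>>[H]/[N:6]=[CH:2]\C.C[CH:3]([OH:8])[CH2:5]N`, how high is the barrier, and how long are the four forming and breaking bonds at the transition state? The answer is wanted in the following convention. The RGD1 data set gives the saddle point and the energies: electronic energies at B3LYP-D3/TZVP in the gas phase, each side as the set optimised it, each molecule on its own. Ours, on the set's geometries, are the bond orders (Wiberg, IAO basis) and the IAO charges, at B3LYP-D3(BJ)/def2-SVP. The set assigned the saddle point to this reaction with a trained classifier, and it reports no path followed from it at a DFT level.

Read the structures side by side. In the reactants, the aldehyde carbon C3 carries a double bond to O8, and in the diamine C2 holds both the amino nitrogen N6 and the methylene carbon C5. In the products, C5 sits on C3, the former H6 sits on O8, C3-O8 has dropped to a single bond, and C2 and N6 share a double bond. So C3-C5 forms, O8-H6 forms, C5-C2 breaks and H6-N6 breaks. The atoms H6, N6, C2, C5, C3 and O8 close a ring of six atoms at the transition state.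

How are the four distances set in that ring? The optimised saddle point has C3-C5 at 2.21 Å and O8-H6 at 1.58 Å and C5-C2 at 2.45 Å and H6-N6 at 1.06 Å at the transition state.

Which of the heavy-atom bonds has changed further, and where does the hydrogen stand? By bond order, C5-C2 has made 71% of its change in bond order, and C3-C5 has made 43% of its change in bond order. For the hydrogen, H6-N6 has made 22% of its change in bond order, and O8-H6 has made 19% of its change in bond order.

How evenly do the four bonds share the change? The calculation gives a synchronicity of 0.69 at the transition state.

How high is the climb? The computed result is a barrier of 61.5 kcal/mol above the separate reactants. How do the two sides compare in energy? The step comes with a 6.3 kcal/mol reaction energy. The back reaction meets a reverse barrier above the separate products that comes to 55.2 kcal/mol.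

Answer: a barrier of 61.5 kcal/mol above the separate reactants at B3LYP-D3/TZVP; C3-C5 at 2.21 Å and O8-H6 at 1.58 Å and C5-C2 at 2.45 Å and H6-N6 at 1.06 Å at the transition state. A second calculation, at the more reliable ωB97M-V/def2-TZVP//B3LYP-D3(BJ)/def2-SVP and with each molecule at its lowest located minimum, gives this step a forward barrier of 69.6 kcal/mol.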